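The diazo partner is `CN(C)C(=O)[CH:1]=[N+:2]=[N-:4]`. Its C1 carries one hydrogen and the carbonyl carbon of a dimethylamide group, and it is joined to N2, which is joined in turn to the terminal nitrogen N4. As drawn, N2 bears the plus charge and N4 the minus charge. The one substituent of the whole reaction stands right on a reacting atom. The other molecule is `[CH:5]1=[CH:8]C1`, cyclopropene, a three-membered ring in which C5 and C8 share the double bond and each carry one hydrogen. A methylene carbon is the third ring member. It takes part in none of the bond changes and ends up as the bridge of the product.

The bonds are the same on both paths. Each new bond joins one end of the three-atom unit to one end of the double bond: C1 goes to C8, and N4 goes to C5. So C1-C8 forms and N4-C5 forms, two new bonds in all. C1-N2 drops to a single bond, and C8-C5 drops to a single bond. With labels on the reacting atoms, path 1 is `CN(C)C(=O)[CH:1]=[N+:2]=[N-:4].C1[CH:8]=[CH:5]1>>CN(C)C(=O)[C@@H:1]1[N:2]=[N:4][C@@H:5]2C[C@H:8]12`. The product has a five-membered ring of C1, N2, N4, C5 and C8, fused to the three-membered ring, with a double bond drawn between N2 and N4.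

The paths part only in the configuration of that product. Path 1 leads to `CN(C)C(=O)[C@@H:1]1[N:2]=[N:4][C@@H:5]2C[C@@H:8]21` and path 2 leads to `CN(C)C(=O)[C@@H:1]1[N:2]=[N:4][C@H:5]2C[C@H:8]21`. C1 is drawn alike in both, while C5 and C8 are drawn with opposite configuration. The two products are diastereomers.

From these drawings the forecaster reasoned that the difference would come from weak contacts away from the forming bonds. The forecaster pictured the amide carbonyl lying over the three-membered ring on path 1 and reasoned that attractive contacts would form there. The forecaster thought that the amide on path 2 would point into empty space and gain nothing. The forecaster expected that path 1 would have the lower barrier.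

The level is ωB97M-V/def2-TZVP//B3LYP-D3(BJ)/def2-SVP in the gas phase and the energies are given in electronic energy, unless something else is named; a barrier is counted from the separated molecules. On the barriers, the blind forecast that path 1 would have the lower barrier does not hold: the barrier in electronic energy above the separated molecules at ωB97M-V/def2-TZVP//B3LYP-D3(BJ)/def2-SVP in the gas phase on path 1, 12.0 kcal/mol, and that on path 2, 11.9 kcal/mol, are about the same.

Next come the transition states themselves. Charges are IAO charges and bond orders are Wiberg bond orders in the IAO basis, at B3LYP-D3(BJ)/def2-SVP. In both transition states the amide carbonyl group is s-cis to the C1-N2 bond, and in each the reacting atoms form a ring of five atoms. How do the two new bonds stand relative to each other on each path? C1-C8 and N4-C5 are about equally far along at the transition state of path 1. At the transition state of path 2, C1-C8 and N4-C5 are about equally far along. As for the place of these saddle points along the reaction, the transition state is early in both paths. Setting the two structures side by side, the two paths are about the same in the share of its change in bond order that C1-C8 has made, the share of its change in bond order that N4-C5 has made, the charge on C1, the charge on N4, the charge on C8 and the charge on C5, all at the transition state.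

Now the gap between the barriers. The barrier in electronic energy above the separated molecules at ωB97M-V/def2-TZVP//B3LYP-D3(BJ)/def2-SVP in the gas phase of path 2 and that of path 1 lie 0.1 kcal/mol apart, which counts as about the same. Path 2 and path 1 lie too close to name a winner. A second pair of barriers comes from the calculation that supplied the geometries: the barrier in electronic energy above the separated molecules at B3LYP-D3(BJ)/def2-SVP in the gas phase on path 1, 7.6 kcal/mol, and that on path 2, 8.1 kcal/mol, are about the same.

Last comes the product side, with the two diastereomers. The reaction energy in electronic energy between the separate, relaxed molecules of the two sides at ωB97M-V/def2-TZVP//B3LYP-D3(BJ)/def2-SVP in the gas phase on path 1, -59.4 kcal/mol, is higher than that on path 2, -60.8 kcal/mol.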